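Study note, the reaction as drawn: `C=[C:1]([O:8]N)[C@@H:6](N)[OH:3]>>C=[C:1]([OH:3])[C@H:6](N)[O:8]N`.

At first sight the forecaster thought of a double migration between two neighbouring carbons, with both oxygens crossing in one concerted event. The drawing names the atoms. C1 carries the methylene end and O8 of the aminooxy group, while C6 carries the amino group and the hydroxyl oxygen O3. C1-O3 and C6-O8 form, C6-O3 and C1-O8 break, and the reacting atoms make a ring of four atoms at the transition state.

The forecaster reasoned that such a step would have no low-energy orbital route. Both oxygens would have to bridge at once, and the electron count in the bridging region should be unfavourable. Some relief was expected from the substituents. The amine on C6 could push its lone pair into C6 as the hydroxyl left, and the two oxygens could help carry positive charge at C1. The forecaster thought C1 would be comparatively easy to bridge as a vinyl carbon. The forecaster judged that the aminooxy group would be a weak nucleophile and a moderate leaving group. Charge separation would also get no outside support. A single figure for the barrier was guessed from this balance.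

Reactant and product were expected to lie close in energy, so the transition state should sit midway. O8 would stand in a bridging position, about equidistant from C1 and C6. The breaking C1-O8 was expected to be slightly shorter than the forming C6-O8, because the forecaster thought C1 the smaller carbon.

Now the calculation. Unless something else is named, an energy here is an electronic energy at ωB97M-V/def2-TZVP on geometries from B3LYP-D3(BJ)/def2-SVP in the gas phase, and a barrier is counted from the minimum at the reactant end of the path. The two ends of the path are separated by a reaction energy in electronic energy between the minima at the two ends of the path at ωB97M-V/def2-TZVP//B3LYP-D3(BJ)/def2-SVP in the gas phase that comes to -4.5 kcal/mol. At this level the product lies further below the reactant than the forecast of close energies suggested. The calculation puts the step itself at a barrier of 96.5 kcal/mol in electronic energy above the minimum at the reactant end of the path at ωB97M-V/def2-TZVP//B3LYP-D3(BJ)/def2-SVP in the gas phase. The blind forecast of 45.0 kcal/mol for the barrier in electronic energy above the minimum at the reactant end of the path at ωB97M-V/def2-TZVP//B3LYP-D3(BJ)/def2-SVP in the gas phase came out 51.5 kcal/mol too low.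

On to the geometry, beginning with O8. For its breaking bond, the path runs from a C1-O8 distance of 1.36 Å at the reactant end of the path to a C1-O8 distance of 1.91 Å at the transition state. The forecast of 1.95 Å for C1-O8 came out 0.04 Å too long, which counts as a hit. The new bond on O8 ends up as a C6-O8 distance of 1.42 Å at the product end of the path, by way of a C6-O8 distance of 2.15 Å at the transition state. The forecast of 2.05 Å for C6-O8 came out 0.10 Å too short, which counts as a hit.

The other oxygen crosses in the same step, and the optimised structure has a C6-O3 distance of 2.03 Å and a C1-O3 distance of 1.86 Å. Its two bonds finish and start the story at the ends of the path, with a C6-O3 distance of 1.42 Å at the reactant end of the path on one side and a C1-O3 distance of 1.36 Å at the product end of the path on the other.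

Lengths alone leave the bonding open, so bond orders come next. The charges are IAO charges and the bond orders are of Wiberg's kind, in the IAO basis, at B3LYP-D3(BJ)/def2-SVP. The four-atom ring holds a bond order of 0.39 for C1-O8 at the transition state and a bond order of 0.27 for C6-O3 for the breaking pair. The forming pair is described by one comparison: the bond order of C6-O8 at the transition state, 0.19, is smaller than that of C1-O3, 0.44.

Then the sequence. The path runs in one stage, and along the path C6-O8 lags behind C6-O3. In the same way, along the path C6-O8 lags behind C1-O8. Bond by bond, C6-O3 has covered 74% of the way to its product bond order at the transition state, and C1-O8 has covered 65% of the way to its product bond order. For the forming pair, C1-O3 has covered 39% of the way to its product bond order, and C6-O8 has covered 18% of the way to its product bond order. Alongside these stands a synchronicity of 0.72 at the transition state. The four forming and breaking bonds have made 49% of their change in bond order on average at the transition state. The blind forecast that the transition state would be central holds: the transition state is central.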